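In `Br[c:7]1[cH:2][cH:6]o[cH:9]1` a bromine sits on C7, which is bonded to C2 and C9, and a ring oxygen links C6 and C9. In `O=C1C=C(Cl)C(=O)[CH:3]=[CH:8]1` C3 and C8 each carry a hydrogen and each stands next to a carbonyl carbon, while the chlorine sits on the other carbon-carbon double bond of the ring. The two molecules combine as `Br[c:7]1[cH:2][cH:6]o[cH:9]1.O=C1C=C(Cl)C(=O)[CH:3]=[CH:8]1>>O=C1C=C(Cl)C(=O)[C@H:3]2[C@@H:9]3O[C@@H:6]([CH:2]=[C:7]3Br)[C@@H:8]12`. As drawn, from left to right, this step is a Diels-Alder reaction. Two bonds form, C6-C8 and C9-C3. Each of C8-C3, C6-C2 and C7-C9 drops to a single bond, and C2-C7 rises to a double bond. At the transition state the reacting atoms form a ring of six atoms, in the endo arrangement.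

The two carbonyl groups beside C3 and C8 should make that double bond strongly electron-poor. The chlorine should withdraw further electron density, and the chloroquinone should be a good partner for the electron-rich furan. The forecaster reasoned that the bromine on C7 would lower the donor ability of the diene and raise the barrier. The forecaster judged that the reaction would run downhill. It reasoned that the furan would sacrifice the stabilisation of its ring and that the quinone would lose some conjugation.

Unless the sentence names something else, read every energy as electronic energy at ωB97M-V/def2-TZVP on geometries from B3LYP-D3(BJ)/def2-SVP in the gas phase and every barrier as measured from the separated molecules. The calculation gives a barrier of 12.9 kcal/mol at ωB97M-V/def2-TZVP//B3LYP-D3(BJ)/def2-SVP in the gas phase, in electronic energy, above the separated molecules. The blind forecast of 15.0 kcal/mol for the barrier in electronic energy above the separated molecules at ωB97M-V/def2-TZVP//B3LYP-D3(BJ)/def2-SVP in the gas phase came out 2.1 kcal/mol too high.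

Zero-point energy is the vibrational energy that a molecule keeps even at absolute zero. With that term included, the step shows a barrier of 13.9 kcal/mol at ωB97M-V/def2-TZVP//B3LYP-D3(BJ)/def2-SVP in the gas phase, in electronic energy with zero-point energy, above the separated molecules. In enthalpy the saddle point stands at a barrier of 13.4 kcal/mol at ωB97M-V/def2-TZVP//B3LYP-D3(BJ)/def2-SVP in the gas phase, in enthalpy, above the separated molecules. The barrier, counted from the separated molecules, moves by 0.5 kcal/mol when enthalpy takes the place of electronic energy at B3LYP-D3(BJ)/def2-SVP in the gas phase: the two values count as about the same. Free energy brings a barrier of 27.7 kcal/mol at ωB97M-V/def2-TZVP//B3LYP-D3(BJ)/def2-SVP in the gas phase, in free energy (harmonic, 1 atm), above the separated molecules. The barrier, counted from the separated molecules, rises by 14.8 kcal/mol when free energy (harmonic, 1 atm) takes the place of electronic energy at B3LYP-D3(BJ)/def2-SVP in the gas phase. The treatment of the low modes brings a barrier of 28.5 kcal/mol at ωB97M-V/def2-TZVP//B3LYP-D3(BJ)/def2-SVP in the gas phase, in free energy (low modes after Grimme, 1 atm), above the separated molecules. A change of standard state brings a barrier of 25.8 kcal/mol at ωB97M-V/def2-TZVP//B3LYP-D3(BJ)/def2-SVP in the gas phase, in free energy (harmonic, 1 M), above the separated molecules. With both changes in place, the step shows a barrier of 26.6 kcal/mol at ωB97M-V/def2-TZVP//B3LYP-D3(BJ)/def2-SVP in the gas phase, in free energy (low modes after Grimme, 1 M), above the separated molecules.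

The same geometries can also be read at other levels. Level after level on the same structures (the saddle point and the minima on both sides, from B3LYP-D3(BJ)/def2-SVP), the barrier in electronic energy above the separated molecules in the gas phase reads 9.9 kcal/mol at B3LYP-D3(BJ)/def2-SVP, 22.4 kcal/mol at B3LYP/6-31G(d), 14.1 kcal/mol at B3LYP-D3(BJ)/def2-TZVP and 12.9 kcal/mol at ωB97M-V/def2-TZVP. Two further comparisons use the same saddle point. With B3LYP-D3(BJ)/def2-SVP as the reference, B3LYP/6-31G(d)//B3LYP-D3(BJ)/def2-SVP gives a barrier, counted from the separated molecules, that is 12.5 kcal/mol higher, in electronic energy in the gas phase. With B3LYP-D3(BJ)/def2-SVP as the reference, B3LYP-D3(BJ)/def2-TZVP//B3LYP-D3(BJ)/def2-SVP gives a barrier, counted from the separated molecules, that is 4.2 kcal/mol higher, in electronic energy in the gas phase.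

The path leads on to the bridged product. The step has a -0.2 kcal/mol reaction energy at B3LYP-D3(BJ)/def2-SVP in the gas phase, in electronic energy, between the minima at the two ends of the path. The path shows a -7.1 kcal/mol reaction energy at ωB97M-V/def2-TZVP//B3LYP-D3(BJ)/def2-SVP in the gas phase, in electronic energy, between the minima at the two ends of the path. The molecules show a -14.6 kcal/mol reaction energy at ωB97M-V/def2-TZVP//B3LYP-D3(BJ)/def2-SVP in the gas phase, in electronic energy, between the separate, relaxed molecules of the two sides. The blind forecast of -10.0 kcal/mol for the reaction energy in electronic energy between the separate, relaxed molecules of the two sides at ωB97M-V/def2-TZVP//B3LYP-D3(BJ)/def2-SVP in the gas phase came out 4.6 kcal/mol too high.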